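`[H]/N=C(/C)[C:7]1(N)[CH2:2][O:8][CH2:4]1`

At the transition state of this step the reacting atoms C7, C2, O8 and C4 form a ring of four atoms: `[H]/N=C(/C)[C:7]1(N)[CH2:2][O:8][CH2:4]1>>[H]/N=C(/C)[C:7](N)=[CH2:4].[O:8]=[CH2:2]`. The reactant `[H]/N=C(/C)[C:7]1(N)[CH2:2][O:8][CH2:4]1` is drawn with a ring of four atoms, in which O8 stands between the methylene carbons C2 and C4, and both of these are bonded to C7. Outside the ring, C7 bears an amino group and a carbon that is doubly bonded to an imine nitrogen and also carries a methyl group. Reading the two sides of the arrow, C7-C2 breaks and C4-O8 breaks, the two bonds that lie opposite each other in the ring. C7-C4 rises to a double bond and C2-O8 rises to a double bond. One molecule thus gives two: `[H]/N=C(/C)[C:7](=[CH2:4])N`, which retains the amino group and the imine-bearing carbon on C7 and now ends in the methylene carbon C4, and the small fragment `[CH2:2]=[O:8]`, made of C2 and O8.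

The saddle point and the minima on both sides were optimised at B3LYP-D3(BJ)/def2-SVP, and every other level here is a single point on those geometries. Three questions are open. How high does the saddle point stand above the reactant minimum? What is the energy difference between the two ends of the path? How far do these two numbers differ from level to level?

What follows is electronic energy at B3LYP-D3(BJ)/def2-SVP in the gas phase wherever nothing else is named, with each barrier counted from the minimum at the reactant end of the path. The optimisation level itself gives a barrier of 64.1 kcal/mol in electronic energy above the minimum at the reactant end of the path at B3LYP-D3(BJ)/def2-SVP in the gas phase. For the whole step it has a reaction energy of -3.5 kcal/mol in electronic energy between the minima at the two ends of the path at B3LYP-D3(BJ)/def2-SVP in the gas phase.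

The first single point keeps the basis set of the optimisation and leaves out the dispersion term; it yields a barrier of 64.3 kcal/mol in electronic energy above the minimum at the reactant end of the path at B3LYP/def2-SVP//B3LYP-D3(BJ)/def2-SVP in the gas phase. The whole step at that level comes to a reaction energy of -5.5 kcal/mol in electronic energy between the minima at the two ends of the path at B3LYP/def2-SVP//B3LYP-D3(BJ)/def2-SVP in the gas phase. For the dispersion term on its own, at B3LYP-D3(BJ)/def2-SVP, in electronic energy, the D3(BJ) dispersion term moves the barrier, counted from the minimum at the reactant end of the path, by 0.3 kcal/mol, which counts as about the same.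

The remaining two levels share a basis set of their own, and each brings its own functional. The first of them gives a barrier of 68.8 kcal/mol in electronic energy above the minimum at the reactant end of the path at M06-2X/def2-TZVP//B3LYP-D3(BJ)/def2-SVP in the gas phase. Its figure for the whole step is a reaction energy of 0.4 kcal/mol in electronic energy between the minima at the two ends of the path at M06-2X/def2-TZVP//B3LYP-D3(BJ)/def2-SVP in the gas phase. In terms of the shift, set against B3LYP-D3(BJ)/def2-SVP, M06-2X/def2-TZVP//B3LYP-D3(BJ)/def2-SVP raises the barrier, counted from the minimum at the reactant end of the path, by 4.7 kcal/mol, both in electronic energy in the gas phase.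

The second of them gives a barrier of 67.8 kcal/mol in electronic energy above the minimum at the reactant end of the path at ωB97M-V/def2-TZVP//B3LYP-D3(BJ)/def2-SVP in the gas phase. For the whole step it has a reaction energy of 0.7 kcal/mol in electronic energy between the minima at the two ends of the path at ωB97M-V/def2-TZVP//B3LYP-D3(BJ)/def2-SVP in the gas phase. Its shift completes the series: set against B3LYP-D3(BJ)/def2-SVP, ωB97M-V/def2-TZVP//B3LYP-D3(BJ)/def2-SVP raises the barrier, counted from the minimum at the reactant end of the path, by 3.7 kcal/mol, both in electronic energy in the gas phase.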